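Notes to self on this step. What the forecaster could see: the two structures, the bonds that change, the level and the medium. What it could not see: any number from the calculation.

The reaction as drawn is `NC(=O)[CH:3]=[CH2:2].O=[N+]([O-])c1cccc([C:1](=[O:4])[O:8][OH:9])c1>>NC(=O)[C@H:3]1[CH2:2][O:9]1.O=[N+]([O-])c1cccc([C:1]([OH:4])=[O:8])c1`.

As drawn, from left to right, this step is an epoxidation of an alkene by a peracid (the Prilezhaev reaction).

Here partner A is `[CH2:2]=[CH:3]C(N)=O`, which bears C2 and C3, and partner B is `[O:4]=[C:1]([O:8][OH:9])c1cccc([N+](=O)[O-])c1`, which bears C1, O4, O8, O9 and H9.

On partner A, C2 is the methylene end of the double bond and C3 carries the amide group. On partner B, C1 is the carbonyl carbon, double-bonded to O4 and single-bonded to O8, and the chain runs on through O9 to H9. The aryl ring bears a nitro group meta to C1. Reading across the arrow, C2-O9, C3-O9 and H9-O4 form, while O9-O8 and O9-H9 break. C2-C3 drops to a single bond, C1-O4 drops to a single bond, and O8-C1 rises to a double bond. The product from partner A has a three-membered ring holding one oxygen.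

Then the forecast. The forecaster thought the amide group would withdraw electron density from the double bond. It reasoned that a poorer donor alkene should face a higher barrier. The nitro group on the ring was expected to make O9 more electrophilic and to give part of that back. The forecaster judged the barrier from these two opposing pulls. For the new bonds to the alkene, the forecaster reasoned that C2 would carry the larger share of the donor orbital. It expected C3-O9 to be the longer of the two. O9-O8 was expected to be clearly stretched but still unbroken at the saddle point. The forecaster pictured partial making and partial breaking of bonds, and it concluded that the transition state would sit midway along the path.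

Now the calculation. The path runs in one stage. Energies are given in electronic energy with zero-point energy at ωB97M-V/def2-TZVP//B3LYP-D3(BJ)/def2-SVP in the gas phase and a barrier is counted from the complex of the two partners, unless something else is named. The step as a whole comes with a reaction energy of -54.8 kcal/mol in electronic energy with zero-point energy between the minima at the two ends of the path at ωB97M-V/def2-TZVP//B3LYP-D3(BJ)/def2-SVP in the gas phase.

Now the climb from the complex.

On the geometries optimised at B3LYP-D3(BJ)/def2-SVP, the saddle point's and those of the minima on both sides, the barrier in electronic energy with zero-point energy above the complex of the two partners in the gas phase comes to 19.3 kcal/mol at B3LYP-D3(BJ)/def2-SVP, 17.1 kcal/mol at B3LYP-D3(BJ)/6-31G(d), 31.0 kcal/mol at M06-2X/6-311+G(d,p), 27.1 kcal/mol at ωB97X-D/def2-TZVP and 28.3 kcal/mol at ωB97M-V/def2-TZVP. The blind forecast of 18.0 kcal/mol for the barrier in electronic energy with zero-point energy above the complex of the two partners at ωB97M-V/def2-TZVP//B3LYP-D3(BJ)/def2-SVP in the gas phase lies 10.3 kcal/mol under the calculated value.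

On to the saddle point itself, which has a single imaginary frequency of 433i cm-1. Around the alkene carbons the optimised structure has C2-O9 measuring 1.98 Å at the transition state and C3-O9 measuring 2.19 Å. The forecast of 2.20 Å for C3-O9 is 0.01 Å longer than the calculated value and counts as a hit.

Next, the peroxide link, with O9-O8 measuring 1.43 Å at the reactant end of the path and O9-O8 measuring 1.83 Å at the transition state. The forecast of 1.87 Å for O9-O8 is 0.04 Å longer than the calculated value and counts as a hit.

For H9 the saddle point shows O9-H9 measuring 1.02 Å and H9-O4 measuring 1.61 Å.

Electrons and bond orders come next. Charges are IAO charges and bond orders are Wiberg bond orders in the IAO basis, at B3LYP-D3(BJ)/def2-SVP. Between the partners, partner A has given up 0.31 e of charge at the transition state, and partner B has taken up 0.31 e of charge at the transition state. On O8 the picture runs from a charge of -0.16 e on O8 at the reactant end of the path to a charge of -0.34 e on O8 at the transition state. Around the carbon frame there is an O8-C1 bond order of 1.30, a C1-O4 bond order of 1.56 and a C2-C3 bond order of 1.51.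

Bond by bond, C2-O9 has made 39% of its change in bond order, and C3-O9 has made 29% of its change in bond order. For the peroxide link, O9-O8 has made 47% of its change in bond order. On the two bonds to H9, O9-H9 has made 12% of its change in bond order, and H9-O4 has made 13% of its change in bond order. Across the set, the several forming and breaking bonds have made 28% of their change in bond order on average.

The blind forecast that the transition state would be central does not hold: the saddle point is early.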